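`C[C@@H:7]1[CH2:9][C:3](CC#N)=[N:8]1>>C/[CH:7]=[N:8]/[C:3](CC#N)=[CH2:9]`

`C[C:3]1=[N:8][C@H:7](C)[CH2:9]1>>C[C:3](/[N:8]=[CH:7]/C)=[CH2:9]`

One class holds both reactions shown: taken from left to right as drawn, either one is a four-electron ring opening of a 1-azetine.

One bond breaks: C9-C7. Everything else in the drawing is a reshuffle around that cut. On the left-hand side of each reaction stands a four-membered ring with one nitrogen in it and one double bond in it. On the right-hand side stands an open chain with no ring. C9-C3 rises to a double bond, and C9 is now a methylene end. N8-C7 rises to a double bond too. C3-N8 drops to a single bond. The one group that changes sits on C3: the cyanomethyl member has a cyanomethyl group there, the methyl member a methyl group. On both sides of both reactions this group is bonded directly to C3, an atom whose bonds change. In the cyanomethyl member, the cyano group sits on the group's methylene carbon, one atom removed from C3.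

The four numbers rest on the structures optimised at B3LYP-D3(BJ)/def2-SVP; two reaction energies within 1.0 kcal/mol of each other are too close to call; otherwise the more negative one is named as the lower; a reaction energy is, for both members, the difference between the reactant and the product, each at its lowest located minimum, left-hand side subtracted from right-hand side; neither the kind of energy nor the medium changes: each number is an electronic reaction energy in the gas phase.

At B3LYP-D3(BJ)/def2-SVP the cyanomethyl member shows a reaction energy of -7.5 kcal/mol, the methyl member one of -5.6 kcal/mol: a difference of 1.9 kcal/mol, and the cyanomethyl member lies lower.

For the reaction energy at ωB97M-V/def2-TZVP the calculation returns -3.7 kcal/mol for the cyanomethyl member and -2.0 kcal/mol for the methyl member, so that the cyanomethyl member lies 1.7 kcal/mol lower.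

Run the methyl member's reaction forwards and the cyanomethyl member's backwards, on paper: the energy of that exchange is the methyl member's reaction energy less the cyanomethyl member's.

Between B3LYP-D3(BJ)/def2-SVP and ωB97M-V/def2-TZVP the shifts in reaction energy are +3.8 kcal/mol for the cyanomethyl member, +3.6 kcal/mol for the methyl member; the difference between the two changes by 0.2 kcal/mol, from +1.9 kcal/mol to +1.7 kcal/mol.

From 336 reactions of this class 399 pairs were formed and counted: by size, reaction energies shift by 5.2 kcal/mol in the median and differences change by 0.8 kcal/mol; eight in ten differences change by no more than 1.6 kcal/mol; a lower member can be named at B3LYP-D3(BJ)/def2-SVP in 308 pairs: at ωB97M-V/def2-TZVP the same member is lower in 261, the other in none, and the call is too close in 47; that count includes this pair.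

If a further pair from the class is to be judged, the difference at ωB97M-V/def2-TZVP can be put equal to the one at B3LYP-D3(BJ)/def2-SVP, a rule that is off by 1.6 kcal/mol or less eight times out of ten; of the 308 ranked pairs the ranking survives in 261; single reaction energies are shifted at least twice as much, 5.2 kcal/mol against 0.8 kcal/mol in the median; the counts compare one setting with the other and give no verdict on either level.

Carried over unchanged, this pair's difference would be off by 0.2 kcal/mol, within the 1.6 kcal/mol allowed; the ranking is the same both times: the cyanomethyl member lies lower at B3LYP-D3(BJ)/def2-SVP and at ωB97M-V/def2-TZVP.

How often such an estimate holds was counted on some computed cases of the class; for further cases it may hold less often.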